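On seeing `c1c(cc(OC)c(c1OC)O)/[CH:3]=[CH:4]/C(=O)NC1CCN(CC1)Cc1ccccc1.[cH:6]1[cH:9][cH:5]o[cH:1]1>>O=C([C@H:4]1[C@@H:3]([C@@H:5]2O[C@H:1]1[CH:6]=[CH:9]2)c1cc(c(O)c(OC)c1)OC)NC1CCN(CC1)Cc1ccccc1` the forecaster thought that the furan should be a poor partner, because the step would cost it the stabilisation of its ring. The forecaster was given the structures, the bonds that change, the method and the questions, and no number.

Read left to right, the step is a Diels-Alder reaction.

What can be read off the drawing? Two bonds form, C3-C5 and C4-C1. In the product the ring oxygen bridges C1 and C5, C9-C6 turns into a double bond, and C5-C9, C6-C1 and C3-C4 each drop to a single bond. C3 carries the aryl ring and C4 the amide carbonyl.

Two things have to be known: how high the barrier is, and how long each forming bond is at the transition state. What would the alkene bring against the cost to the furan? The forecaster judged the amide to be a weaker acceptor than an ester or a ketone. It reasoned that the electron-rich hydroxy-dimethoxyaryl ring would donate into the alkene and reduce its electrophilicity. The forecaster thought that this conjugation would be partly lost at the transition state. It also argued that the disubstituted alkene would add cost at both ends. Contact between the partners should lower the gas-phase electronic energy. The forecaster judged that a simple acrylic partner should have a lower barrier, and that the aryl group and the weaker acceptor should add to it.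

And the two bonds? The forecaster thought the donor ring would blunt the electrophilicity of C3. It reasoned that early bonding at C4 should build charge or radical character at C3, where the ring would stabilise it. It expected C4-C1 to be the more advanced bond and C3-C5 to lag behind it.

What does the calculation say to each of these?

Both energies and geometries were computed with OrbMol v2, which is a neural network potential. The potential stands in for ωB97M-V/def2-TZVPD. Energies and geometries both carry a correction from a small network taught on related steps at the potential's target DFT level.

The zero is the separated molecules, in gas-phase electronic energy.

How high is the climb? The calculation arrives at an 18.1 kcal/mol barrier. The blind forecast of 24.0 kcal/mol for the barrier lies 5.9 kcal/mol over the calculated value. The path began from one initial conformer.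

What of the balance between the two sides? The step has a reaction energy that comes to -15.0 kcal/mol, between the isolated, relaxed molecules of both sides.

Before any distance, the bonds themselves need a measure. Wiberg bond orders and charges were taken from GFN2-xTB.

How far have the forming bonds come? The saddle point shows a bond order of 0.38 for C3-C5 at the transition state and a bond order of 0.34 for C4-C1. The old alkene bond comes with a bond order of 1.40 for C3-C4. In the furan ring there stand a bond order of 1.31 for C5-C9, a bond order of 1.54 for C9-C6 and a bond order of 1.32 for C6-C1.

Has charge moved between the partners? The furan has given up electron density at the transition state, and the substrate has taken up electron density at the saddle point.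

Now the distances, and a yardstick for them. The product has a C3-C5 distance of 1.56 Å in the path's last minimum and C4-C1 measuring 1.57 Å in the path's last minimum.

What of the saddle point itself? The optimised structure has C3-C5 at 2.08 Å at the transition state. The forecast of 2.33 Å for C3-C5 is 0.25 Å longer than the calculated value.

The other forming bond remains to be asked about. The same structure has a C4-C1 separation of 2.16 Å in the transition state, and the forecast of 2.12 Å for C4-C1 is 0.04 Å shorter than the calculated value. The guess that C4-C1 would be the more advanced bond did not hold, as C3-C5 is slightly ahead. The carbonyl group on the alkene lies under the diene (endo), and the other approach is not told here.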